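`CC[C:2]#[N+:7][O-:3].CS[CH:4]=[CH2:5]>>CC[C:2]1=[N:7][O:3][C@@H:4](SC)[CH2:5]1`

`N#C[C:2]#[N+:7][O-:3].CS[CH:4]=[CH2:5]>>CS[C@H:4]1[O:3][N:7]=[C:2](C#N)[CH2:5]1`

As drawn, from left to right, either reaction is a 1,3-dipolar cycloaddition of a nitrile oxide to an alkene.

One group is swapped between the two drawings: the ethyl member has an ethyl group on C2 of the nitrile oxide, the cyano member a cyano group on that same carbon. C2 is itself a reacting atom, gaining a bond in the cycloaddition. Everything else is shared. In each nitrile oxide C2 is triple-bonded to N7, which bears the positive charge, and N7 is joined to O3, which bears the negative one. The partner in both is methyl vinyl sulfide, with a methylthio group on C4 and C5 as the methylene end of its double bond. Two bonds form, C2-C5 and O3-C4. C5-C4 drops to a single bond, and C2-N7 is drawn double in the product. Each product is a five-membered isoxazoline ring of C2, N7, O3, C4 and C5, with the methylthio group on C4 and the ethyl or cyano group on C2.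

Two barriers that lie 1.0 kcal/mol or less apart count as too close to call; the numbers compared are electronic energies at B3LYP-D3(BJ)/def2-SVP; both media are asked on one set of geometries, optimised in the gas phase; either member's barrier starts from the separated molecules. The barriers in the gas phase are 5.9 kcal/mol for the ethyl member and 5.0 kcal/mol for the cyano member: 0.9 kcal/mol apart, and so too close to call. The ethyl member comes to a barrier of 7.1 kcal/mol in a conductor-like polarizable continuum model of toluene, the cyano member to one of 5.5 kcal/mol: the cyano member has the lower one, by 1.6 kcal/mol. From the gas phase to the conductor-like model of toluene the ethyl member's barrier moves by +1.2 kcal/mol and the cyano member's by +0.5 kcal/mol; the gap between the two, counted as the cyano member's barrier less the ethyl member's, changes from -0.9 kcal/mol to -1.6 kcal/mol, by 0.7 kcal/mol. Across 781 counted pairs of 884 reactions in this class, by size, the median move is 0.9 kcal/mol for a barrier and 0.2 kcal/mol for a gap, and eight gaps of ten move by 0.4 kcal/mol or less; of the 445 pairs whose gap is called in the gas phase, the order is kept in the conductor-like model of toluene by 420, turned round by none and too close to call for 25; the count holds this pair too. If a further pair of this class is in question, the gap in the conductor-like model of toluene is estimated as the gap in the gas phase, plus or minus 0.4 kcal/mol in eight cases of ten; a single barrier is another matter: its median move, 0.9 kcal/mol, is at least twice the gap's, 0.2 kcal/mol; the 0.4 kcal/mol comes from the spread of the gaps' moves and holds nothing of the error of the continuum model. With 0.7 kcal/mol, the move of this pair's gap lies beyond the 0.4 kcal/mol that eight of ten keep; too close to call in the gas phase, the pair's order is called in the conductor-like model of toluene: the cyano member has the lower barrier.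

How often such an estimate holds was counted on some computed cases of the class; for further cases it may hold less often.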